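Look at what sits on the reacting atoms in the step in front of you: `C[C:8]#[N+:3][O-:6].C/[CH:9]=[N:4]/c1ccccc1>>C[C:8]1=[N:3][O:6][C@H:9](C)[N:4]1c1ccccc1`. As drawn, from left to right, this step is a 1,3-dipolar cycloaddition of a nitrile oxide to an imine.

What do you see on the left-hand molecule, `C[C:8]#[N+:3][O-:6]`? A methyl group stands on C8, and that carbon's only other partner is N3, joined to it by a triple bond. N3 carries the formal plus charge and is joined to O6, which carries the formal minus charge. So the reacting part of this molecule is a chain of three atoms, C8, N3 and O6, with a carbon at one end and an oxygen at the other.

And the partner, `C/[CH:9]=[N:4]/c1ccccc1`? Its double bond runs between C9 and N4. C9 bears a methyl group and a hydrogen, N4 bears a phenyl group, and this molecule has no formal charges.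

Which atoms meet? The labels tell you. C8-N4 forms, joining the carbon of the chain to the nitrogen of the imine. O6-C9 forms, joining the oxygen of the chain to the carbon of the imine. Two bonds form, and no bond breaks. C8-N3 drops to a double bond, and N4-C9 drops to a single bond. At the saddle point the reacting atoms form a ring of five atoms.

What is new in the product, `C[C:8]1=[N:3][O:6][C@H:9](C)[N:4]1c1ccccc1`? It has a five-membered ring, and the formal charges on N3 and O6 are gone. C9 now bears four different partners, O6, N4, a methyl group and a hydrogen, and it is drawn as a stereocentre.

Electronic energies in the gas phase, barriers from the separated molecules; both levels on geometries from B3LYP-D3(BJ)/def2-SVP. The barrier of this step: 14.0 kcal/mol at B3LYP/def2-SVP; 5.5 kcal/mol at B3LYP-D3(BJ)/def2-SVP; the move, -8.5 kcal/mol. For that change the class's median is -7.9 kcal/mol over 57 steps computed alike; eight of ten lie between -9.2 kcal/mol and -5.7 kcal/mol; this step lies inside that span. A next step of this class computed alike: its barrier at B3LYP/def2-SVP plus the class's median, give or take 2.2 kcal/mol, is what to expect at B3LYP-D3(BJ)/def2-SVP: it held in eight of ten or more of these steps. This step's own sum, 6.1 kcal/mol, misses its barrier at B3LYP-D3(BJ)/def2-SVP by 0.6 kcal/mol: within the allowance; with nothing added the two barriers lie 8.5 kcal/mol apart; this step is one of the 57 steps counted.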